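`CO[C:9]1=[CH:1]C[CH:3]=[CH:5]1.O=C[C:8](Cl)=[CH2:7]`

Which atoms take part? Six of them: C1, C9, C5 and C3 of the diene `COC1=CCC=C1`, and C7 and C8 of its partner `C=C(Cl)C=O`. At the saddle point they make up a six-membered ring of reacting atoms, in the exo arrangement, with the partner's carbonyl unit s-cis. Labelled in full, the step is `CO[C:9]1=[CH:1]C[CH:3]=[CH:5]1.O=C[C:8](Cl)=[CH2:7]>>CO[C:9]1=[CH:5][C@@H:3]2C[C@H:1]1[CH2:7][C@@:8]2(Cl)C=O`. C1-C7 forms and C3-C8 forms. C9-C5 rises to a double bond. C1-C9 drops to a single bond, C5-C3 drops to a single bond, and C7-C8 drops to a single bond. C9 carries the methoxy group; C8 carries the chlorine and the aldehyde group. Two molecules become one bicyclic product.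

How high is the barrier? A sceptic stops there and asks back: the barrier in what kind of energy, and counted from where? A convention has to be fixed before any number means anything. For what follows, the level is ωB97M-V/def2-TZVP//B3LYP-D3(BJ)/def2-SVP in the gas phase and the energies are given in electronic energy, unless something else is named; a barrier is counted from the separated molecules.

In that convention the saddle point stands at a barrier of 8.0 kcal/mol in electronic energy above the separated molecules at ωB97M-V/def2-TZVP//B3LYP-D3(BJ)/def2-SVP in the gas phase. This is the bare quantity, the nuclei treated as points at rest.

What does the vibration at absolute zero contribute? According to the frequencies, going from electronic energy to electronic energy with zero-point energy at B3LYP-D3(BJ)/def2-SVP in the gas phase raises the barrier, counted from the separated molecules, by 1.9 kcal/mol. The result is a barrier of 9.8 kcal/mol in electronic energy with zero-point energy above the separated molecules at ωB97M-V/def2-TZVP//B3LYP-D3(BJ)/def2-SVP in the gas phase.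

What does the thermal content do next? With it included, the calculation arrives at a barrier of 9.3 kcal/mol in enthalpy above the separated molecules at ωB97M-V/def2-TZVP//B3LYP-D3(BJ)/def2-SVP in the gas phase.

And the free energy, which is what a rate asks for? Here going from electronic energy to free energy (harmonic, 1 atm) at B3LYP-D3(BJ)/def2-SVP in the gas phase raises the barrier, counted from the separated molecules, by 15.2 kcal/mol. The same saddle point now carries a barrier of 23.2 kcal/mol in free energy (harmonic, 1 atm) above the separated molecules at ωB97M-V/def2-TZVP//B3LYP-D3(BJ)/def2-SVP in the gas phase.

How far can the softest vibrations be trusted as harmonic oscillators? Treated in the other way, they lead to a barrier of 23.6 kcal/mol in free energy (low modes after Grimme, 1 atm) above the separated molecules at ωB97M-V/def2-TZVP//B3LYP-D3(BJ)/def2-SVP in the gas phase.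

One question remains: at what concentration are the two separated molecules taken to be? The standard state of a free energy for dissolved species is a fixed reference concentration of one mole per litre for every species, in place of the reference pressure used for a gas. For the harmonic treatment this change of reference yields a barrier of 21.3 kcal/mol in free energy (harmonic, 1 M) above the separated molecules at ωB97M-V/def2-TZVP//B3LYP-D3(BJ)/def2-SVP in the gas phase. With both choices made, the softened low modes and the molar reference, the computed answer is a barrier of 21.7 kcal/mol in free energy (low modes after Grimme, 1 M) above the separated molecules at ωB97M-V/def2-TZVP//B3LYP-D3(BJ)/def2-SVP in the gas phase.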